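Notes for later me, starting at the reactant end of the path, with two molecules and every bond as drawn on the left: `CCC(=O)[C:7]#[N+:4][S-:2].CS[CH:5]=[CH2:3]>>CCC(=O)[C:7]1=[N:4][S:2][C@H:5](SC)[CH2:3]1`. The step drawn here, read from left to right, is a 1,3-dipolar cycloaddition of a nitrile sulfide to an alkene.

Left side, molecule one: a propanoyl group on C7, C7 triply bonded to N4, and N4 bonded to S2. N4 carries the formal plus charge and S2 the formal minus. Molecule two: C5 and C3 joined by a double bond, with a methylthio group on C5. C3 is the methylene end. Right side: a five-membered ring with a carbon-nitrogen double bond and a ring sulfur.

Reading across, the new bonds are C7-C3 and S2-C5: two bonds form, one at each end of the three-atom chain C7, N4, S2. C3-C5 drops to a single bond. C7-N4 is drawn triple on the left and double on the right. The propanoyl group stays on C7 and the methylthio group stays on C5, and C5 is drawn as a stereocentre on the right.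

Open from the drawing alone: the place of the transition state, its height, and the order of the two new bonds.

Conventions: bond orders are Wiberg bond orders in the IAO basis. What follows is electronic energy at B3LYP-D3(BJ)/def2-SVP in the gas phase wherever nothing else is named, with each barrier counted from the complex of the two partners.

Watch the distances C7-C3 and S2-C5: at 2% of the stretch of the path in which the bonds change the electronic energy at B3LYP-D3(BJ)/def2-SVP in the gas phase is 4.7 kcal/mol above the complex of the two partners, with C7-C3 at 2.60 Å (bond order 0.07), S2-C5 at 3.48 Å (0.04).

Where does the transition state lie? The transition state comes at 20% of the stretch of the path in which the bonds change. How high does it stand? The calculation finds a barrier in electronic energy above the complex of the two partners at B3LYP-D3(BJ)/def2-SVP in the gas phase that comes to 6.2 kcal/mol. Right beside it stands a barrier in electronic energy above the complex of the two partners at ωB97M-V/def2-TZVP//B3LYP-D3(BJ)/def2-SVP in the gas phase that comes to 9.4 kcal/mol.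

How far have C7-C3 and S2-C5 come at that saddle point? The two forming bonds have made 18% of their change in bond order at the transition state, on average: by that measure (under 40% early, over 60% late) it is early; where it lies on the way, in per cent of the stretch, is another measure.

Do C7-C3 and S2-C5 change together or one after the other? Along the path S2-C5 lags behind C7-C3. For each bond on its own, C7-C3 is half changed at 32% of the stretch of the path in which the bonds change, and S2-C5 is half changed at 61% of that stretch. Along the path the bonds change in one stage.

Now look at C7-C3 and S2-C5 again: at 99% of the stretch of the path in which the bonds change the electronic energy at B3LYP-D3(BJ)/def2-SVP in the gas phase is 33.9 kcal/mol below the complex of the two partners, with C7-C3 at 1.51 Å (bond order 0.98), S2-C5 at 2.07 Å (0.84).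

The point at 99% of that stretch is not the path's end: its energy stands 6.1 kcal/mol above the minimum at the product end of the path. The step carries a -40.0 kcal/mol reaction energy in electronic energy between the minima at the two ends of the path at B3LYP-D3(BJ)/def2-SVP in the gas phase. For steps of this kind the more reliable ωB97M-V/def2-TZVP puts the reaction energy about 10 kcal/mol lower than B3LYP-D3(BJ)/def2-SVP does, which would make it about -50 kcal/mol for this step.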